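To the forecaster the drawing `CC[S@@+:4]([CH2:3][CH3:5])[CH-:2]C(C)(C)C>>[CH2:5]=[CH2:3].CC[S:4][CH2:2]C(C)(C)C` showed an internal base at C2.

The step drawn here, read from left to right, is an alpha',beta elimination of a free sulfonium ylide over five centres, the ylide carbon taking the beta hydrogen, giving an alkene and a sulfide.

Let us read the board slowly before we ask for any number. S4 carries the positive charge and holds two ethyl arms and C2. C2 carries the negative charge and a tert-butyl group. In the arm we are watching, C3 is bonded to S4, and C5 is the end carbon that carries H5. One bond forms and two break: H5-C2 forms, H5-C5 breaks and C3-S4 breaks. C5-C3 rises to a double bond in the alkene `C=C`, and S4 stays on C2 in the sulfide `CCSCC(C)(C)C`.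

The forecaster reasoned that C2 had no conjugating acceptor beside it, and it reasoned that the charge there should be strongly basic. The forecaster expected this basicity to keep the barrier in check. The forecaster expected C3-S4 to stretch clearly at the saddle point because the positive sulfur should be a good leaving group. Relief of the onium charge should help that cleavage, and the new pi bond between C3 and C5 should help it too. The forecaster judged the hydrogen transfer between two carbons to be the more demanding motion. H5 should sit near the middle of its path, a little closer to C5 than to C2. The forecaster concluded that the transition state would be neither early nor late but central. The forecaster guessed a figure for the barrier and a length for each of H5-C2 and C3-S4.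

Those are the expectations on the board. Now we open the calculation and take the geometry one bond at a time.

How far has the sulfur let go of its arm at the saddle point? The optimised structures give C3-S4 measuring 1.91 Å at the reactant end of the path and C3-S4 measuring 2.35 Å at the transition state. The forecast of 2.25 Å for C3-S4 came out 0.10 Å too short, which counts as a hit.

Where is the travelling hydrogen at that moment? For the carbon that gives it up we have H5-C5 measuring 1.10 Å at the reactant end of the path and H5-C5 measuring 1.22 Å at the transition state. For the receiving carbon we have H5-C2 measuring 1.10 Å at the product end of the path and H5-C2 measuring 1.71 Å at the transition state. The forecast of 1.45 Å for H5-C2 came out 0.26 Å too short. The same saddle point has an angle H5-C5-C3-S4 of 0° at the transition state.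

Lengths alone leave us comparing unlike bonds, so we want a common measure. Here by bond order is meant the Wiberg bond order in the IAO basis, by charge the IAO charge, at B3LYP-D3(BJ)/def2-SVP. The saddle point carries H5-C2 with a bond order of 0.26 at the transition state, H5-C5 with a bond order of 0.68 and C3-S4 with a bond order of 0.42. Between the two carbons of the arm we find C5-C3 with a bond order of 1.26.

How far has each bond moved? H5-C2 has covered 27% of the way to its product bond order, and H5-C5 has covered 28% of the way to its product bond order. C3-S4 has covered 45% of the way to its product bond order. The three forming and breaking bonds have made 33% of their change in bond order on average. On the look of the saddle point, the blind forecast that the transition state would be central does not hold: the transition state is early.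

That leaves the energies, and we fix the ground for them now: the level is ωB97M-V/def2-TZVP//B3LYP-D3(BJ)/def2-SVP in the gas phase, the energies are given in free energy (low modes after Grimme, 1 M) and a barrier is counted from the minimum at the reactant end of the path, unless something else is named. The step as a whole carries a reaction energy that comes to -33.1 kcal/mol between the minima at the two ends of the path, in free energy (low modes after Grimme, 1 M) at ωB97M-V/def2-TZVP//B3LYP-D3(BJ)/def2-SVP in the gas phase.

How high is the pass? The calculation has a barrier that comes to 15.6 kcal/mol above the minimum at the reactant end of the path, in free energy (low modes after Grimme, 1 M) at ωB97M-V/def2-TZVP//B3LYP-D3(BJ)/def2-SVP in the gas phase. The blind forecast of 24.0 kcal/mol for the barrier in free energy (low modes after Grimme, 1 M) above the minimum at the reactant end of the path at ωB97M-V/def2-TZVP//B3LYP-D3(BJ)/def2-SVP in the gas phase came out 8.4 kcal/mol too high.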